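`N#C[C@@H:5]1[O:9][CH2:4][CH2:8]1`

The cyano group sits on C5, a ring carbon with O9 on one side and C8 on the other: `N#C[C@@H:5]1[O:9][CH2:4][CH2:8]1>>[CH2:4]=[CH2:8].N#C[CH:5]=[O:9]`. A class here gathers steps in which the same bonds change; in this step a carbon-carbon bond breaks, a carbon-oxygen bond breaks, a carbon-carbon single bond becomes a double bond and a carbon-oxygen single bond becomes a double bond; its fellow members are steps that start from one molecule, from two public data sets, recomputed here. Membership goes by the changing bonds and by which of them share an atom, not by what else the molecule bears; the largest member has 9 non-hydrogen atoms.

The starting molecule is an oxetane, a saturated four-membered ring of one oxygen and three carbons, with the cyano group as its one substituent. C4 completes the ring, bonded to O9 and C8. C5 carries four different groups: the cyano carbon, one hydrogen, O9 and C8. It is the one stereocentre of the molecule as drawn. C4 and C8 are plain methylene groups, each with two hydrogens and nothing else beyond its ring bonds, and O9 has only its two ring bonds. The ring is cut across two opposite sides: C5-C8 breaks and C4-O9 breaks. C8-C4 rises to a double bond, and C5-O9 rises to a double bond. At the saddle point, C5, O9, C4 and C8 form a ring of four reacting atoms. Two molecules come out of the step: ethene, made of C4 and C8, and formyl cyanide, in which C5 now bears the cyano group, its hydrogen and a double bond to O9, and is a stereocentre no longer.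

One level throughout, B3LYP-D3(BJ)/def2-SVP, gas phase, geometries and harmonic frequencies included; in this class one molecule passes through the saddle point; each barrier is taken from the minimum at the reactant end of the path. The zero-point energy is the vibrational energy left at absolute zero; the saddle point's share less the starting point's is added to the electronic barrier. This step's barrier is 66.0 kcal/mol in electronic energy and 62.2 kcal/mol with zero-point energy: a correction of -3.8 kcal/mol. Among 90 steps of this class the correction runs from -4.0 kcal/mol to -2.4 kcal/mol in four cases of five, with -3.1 kcal/mol as its median; the step told here lies inside that range. An estimate for a further step of the class: its electronic barrier with 3.1 kcal/mol taken off, give or take 0.9 kcal/mol; at least four counted steps in five bear that out. Here: 62.9 kcal/mol with the median correction, 62.2 kcal/mol by the calculation: 0.7 kcal/mol apart, inside the margin.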